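How close can somebody come to the barrier and the transition state of this step with nothing but the structures to go on?

Let us begin with what the forecaster could see, and what it could not. It could see the reaction as drawn: `COCC[S:1]C.CC(=O)[CH2:3][Br:7]>>COCC[S@+:1](C)[CH2:3]C(C)=O.[Br-:7]`. It also knew the bonds that change, the level and the medium. It could see no number from the calculation, so every figure it offered was a judgment from the drawing alone.

The step drawn here, read from left to right, is a bimolecular alkylation of a sulfide by an alkyl halide to a sulfonium salt.

Partner A is `COCC[S:1]C`, which bears S1, and partner B is `CC(=O)[CH2:3][Br:7]`, which bears C3 and Br7. Read the drawing slowly, as it did. S1 carries a methyl group and a two-carbon chain that ends in a methoxy group. C3 is the methylene carbon between the carbonyl carbon and Br7. S1-C3 forms and C3-Br7 breaks in the same step. On the right of the arrow S1 has three carbon neighbours and a formal positive charge, and Br7 stands alone as the bromide ion.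

Now its reasoning, in brief. The forecaster judged the sulfur to be a nucleophile of moderate strength. It reasoned that the carbonyl group beside C3 should spread the partial charge on that carbon and lower the barrier. Bromide was expected to be a good leaving group. A figure for the barrier would then have to weigh that activated carbon, the good leaving group and the moderate nucleophile. The forecaster reasoned that neutral partners going to an ion pair would make a step roughly thermoneutral to mildly favourable. That should put the transition state near the middle of the coordinate. The forecaster pictured the forming S1-C3 bond stretched well beyond a normal carbon-sulfur single bond and the breaking C3-Br7 bond lengthened from its resting value, with the two distances nearly matched.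

Now for the calculation, one question at a time. The path has a single stage.

Start with the geometry of the new bond. The product side has an S1-C3 distance of 1.83 Å at the product end of the path. The saddle point of the path has an S1-C3 distance of 2.45 Å at the transition state. The forecast of 2.40 Å for S1-C3 is 0.05 Å shorter than the calculated value and counts as a hit.

Move to the other side of C3. The reactant side has a C3-Br7 distance of 1.98 Å at the reactant end of the path. The optimised saddle point shows a C3-Br7 distance of 2.48 Å at the transition state, and the forecast of 2.42 Å for C3-Br7 is 0.06 Å shorter than the calculated value and counts as a hit. The three atoms S1, C3 and Br7 make up an angle S1-C3-Br7 of 176° at the transition state.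

Lengths alone give only part of the answer, so we need a second measure.

By bond order is meant the Wiberg bond order in the IAO basis, by charge the IAO charge, at B3LYP-D3(BJ)/ma-def2-SVP (with p functions on hydrogen).

The two bonds in play carry an S1-C3 bond order of 0.40 at the transition state and a C3-Br7 bond order of 0.44. S1-C3 stands at 41% of its change in bond order, and C3-Br7 stands at 54% of its change in bond order. The two forming and breaking bonds have made 48% of their change in bond order on average, with a synchronicity of 0.86 at the transition state. On the question of where the saddle point sits along the path, the blind forecast that the transition state would be central holds: this is a central transition state.

Charges can be read the same way, each atom beside its own starting value. The calculation assigns a charge of 0.04 e on S1 at the reactant end of the path and a charge of 0.31 e on S1 at the transition state. At C3 there are a charge of -0.30 e on C3 at the reactant end of the path and a charge of -0.22 e on C3 at the transition state. The departing atom has a charge of -0.09 e on Br7 at the reactant end of the path and a charge of -0.55 e on Br7 at the transition state.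

Energies come next. In what follows, energies are given in enthalpy at ωB97M-V/def2-TZVP//B3LYP-D3(BJ)/ma-def2-SVP (with p functions on hydrogen) in a conductor-like polarizable continuum model of acetonitrile, unless something else is named, and a barrier is counted from the complex of the two partners; the geometries were optimised in that medium too.

What about the frontier orbitals of the two partners? The gap from the HOMO of partner A to the LUMO of partner B at B3LYP-D3(BJ)/ma-def2-SVP (with p functions on hydrogen), 4.3 eV, is smaller than the gap from the HOMO of partner B to the LUMO of partner A at B3LYP-D3(BJ)/ma-def2-SVP (with p functions on hydrogen), 7.8 eV.

Reaching the saddle point also means bending each partner into a new shape, and that has a price. The electronic distortion energy of partner B at B3LYP-D3(BJ)/ma-def2-SVP (with p functions on hydrogen) in a conductor-like polarizable continuum model of acetonitrile, 22.3 kcal/mol, is larger than that of partner A, 0.5 kcal/mol.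

Against that price stands an electronic interaction energy of -16.8 kcal/mol between the two distorted partners at the transition state at B3LYP-D3(BJ)/ma-def2-SVP (with p functions on hydrogen) in a conductor-like polarizable continuum model of acetonitrile.

The electronic account closes with a barrier of 5.9 kcal/mol in electronic energy above the separated molecules at B3LYP-D3(BJ)/ma-def2-SVP (with p functions on hydrogen) in a conductor-like polarizable continuum model of acetonitrile.

The two ends of the path are separated by a -5.1 kcal/mol reaction energy in enthalpy between the minima at the two ends of the path at ωB97M-V/def2-TZVP//B3LYP-D3(BJ)/ma-def2-SVP (with p functions on hydrogen) in a conductor-like polarizable continuum model of acetonitrile.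

That leaves the question you began with. The climb itself comes out as a barrier of 17.6 kcal/mol in enthalpy above the complex of the two partners at ωB97M-V/def2-TZVP//B3LYP-D3(BJ)/ma-def2-SVP (with p functions on hydrogen) in a conductor-like polarizable continuum model of acetonitrile. The blind forecast of 17.0 kcal/mol for the barrier in enthalpy above the complex of the two partners at ωB97M-V/def2-TZVP//B3LYP-D3(BJ)/ma-def2-SVP (with p functions on hydrogen) in a conductor-like polarizable continuum model of acetonitrile lies 0.6 kcal/mol under the calculated value and counts as a hit.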